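`[N-:1]=[N+:6]=[O:9].C[C:5](C)=[CH:3]C(=O)C(F)(F)F`

Two methyl groups sit on C5 of the alkene, and C3 carries one hydrogen and a carbonyl group that bears a trifluoromethyl group, in the reaction `[N-:1]=[N+:6]=[O:9].C[C:5](C)=[CH:3]C(=O)C(F)(F)F>>C[C:5]1(C)[O:9][N:6]=[N:1][C@@H:3]1C(=O)C(F)(F)F`. The step drawn here, read from left to right, is a 1,3-dipolar cycloaddition of nitrous oxide to an alkene. Nitrous oxide is drawn as an open chain of three atoms: terminal N1 carries the formal negative charge, central N6 the formal positive charge, and O9 stands at the other end, joined to N6 by a double bond. The other molecule is a trifluoromethyl ketone with a carbon-carbon double bond, C5-C3, attached to its carbonyl carbon through C3. Two new bonds form: O9-C5 joins the oxygen end of the chain to the alkene carbon with the methyl groups, and N1-C3 joins the terminal nitrogen to the alkene carbon next to the carbonyl group. C5-C3 drops to a single bond, and O9-N6 drops to a single bond. The product is one neutral molecule with a five-membered ring, running C5, O9, N6, N1, C3, and its C3 is drawn as a stereocentre of defined configuration. One level serves throughout, B3LYP-D3(BJ)/def2-SVP, and the energies are electronic; as its zero a barrier has the separated molecules; the geometries are those optimised in the gas phase, and a solvent model enters by single-point energies on them. The barrier of this step is 25.6 kcal/mol in a conductor-like polarizable continuum model of acetonitrile, 24.3 kcal/mol in the SMD (solvation model based on density) continuum model of acetonitrile, a shift of -1.3 kcal/mol with the change of model. Across the 284 steps counted in this class, a median shift of -1.5 kcal/mol is found, and a span of -1.9 kcal/mol to -1.2 kcal/mol for eight of ten; this step is one of the counted; it lies within that span. If a further step of this class is in question, to get the barrier in the SMD model of acetonitrile, take 1.5 kcal/mol off the one in the conductor-like model of acetonitrile, the margin being 0.4 kcal/mol, the farthest that the span runs from its median; no error of a continuum model is in that margin, only the spread of the shift. Taking this step as the case, 25.6 kcal/mol less 1.5 kcal/mol is 24.1 kcal/mol; the calculation in the SMD model of acetonitrile gives 24.3 kcal/mol, and that leaves 0.2 kcal/mol, inside the margin; had nothing been taken off, 1.3 kcal/mol would lie between the two.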